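A forecaster working on this case had the drawn structures, the bonds that change, the level, the medium and the question asked, and it had no number from the calculation. The step in view is `C[C:7](=O)[N:9](C)/[C:8](C)=[N:4]/C1CC1>>C[C:7](=O)[N:4](C1CC1)/[C:8](C)=[N:9]/C`. As drawn, from left to right, this step is a 1,3-shift of an acyl group between the two nitrogens of an amidine.

On the left, the acetyl carbon C7 is bonded to N9, which also bears a methyl group and is joined to C8. C8 carries a methyl group of its own and is drawn double to N4, which bears the cyclopropyl group. On the right, C7 is bonded to N4 and the double bond lies between C8 and N9. So C7-N4 forms and C7-N9 breaks in the same step, while N9-C8 rises to a double bond and C8-N4 drops to a single bond.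

The forecaster reasoned that the two ends of the transfer would be electronically very similar, with simple alkyl groups on both nitrogens. It thought the cyclopropyl group a slightly poorer donor than methyl. The forecaster inferred that placing the acetyl group on N4 would cost a little. It expected an essentially central transition state, with two partial bonds close in length. The forecaster argued that each partial bond would be stretched beyond a normal single bond and short of a broken one. C7-N4 was expected to be slightly shorter than C7-N9. The forecaster reasoned that the barrier would combine three costs: the cyclic geometry of the saddle, the lost conjugation of the amide at C7 and the disturbed conjugation of the amidine. It assumed that no solvent or catalyst would be there to stabilise the charge separation. A single figure for the barrier was expected from these costs.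

The calculation locates a transition state with a single imaginary frequency of 250i cm-1. The bond that must break starts with C7-N9 at 1.40 Å at the reactant end of the path, and the optimised saddle has C7-N9 at 1.68 Å at the transition state. The forecast of 1.87 Å for C7-N9 was 0.19 Å too long. The bond that forms ends with C7-N4 at 1.40 Å at the product end of the path, and the same saddle has C7-N4 at 1.74 Å at the transition state. The forecast of 1.83 Å for C7-N4 was 0.09 Å too long, which counts as a hit. Set side by side, C7-N9 at the transition state, 1.68 Å, is shorter than C7-N4, 1.74 Å. The forecast that C7-N4 would be the shorter of the two does not hold.

Lengths alone leave open how much bonding remains at this point. By bond order is meant the Wiberg bond order in the IAO basis, by charge the IAO charge, at B3LYP-D3(BJ)/def2-SVP. The two bonds to C7 show a C7-N4 bond order of 0.56 at the transition state and a C7-N9 bond order of 0.63. Within the amidine unit the computed structure has an N9-C8 bond order of 1.42 and a C8-N4 bond order of 1.41. Measured against the two ends of the path, C7-N4 stands at 50% of its change in bond order, and C7-N9 stands at 45% of its change in bond order. The two forming and breaking bonds have made 47% of their change in bond order on average. The blind forecast that the transition state would be central holds: this is a central transition state. C7-N4 and C7-N9 are about equally far along at the transition state, with a synchronicity of 0.95 at the transition state. The motion across the saddle divides between the two bonds to C7: C7-N4 makes up 58% of the stretching of the two forming and breaking bonds in the imaginary mode, and C7-N9 makes up 42% of the stretching of the two forming and breaking bonds in the imaginary mode.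

The charges can be read atom by atom, each beside its value in the reactant. The migrating carbon has a charge of 0.43 e on C7 at the reactant end of the path and a charge of 0.45 e on C7 at the transition state. The nitrogen that releases it has a charge of -0.18 e on N9 at the reactant end of the path and a charge of -0.22 e on N9 at the transition state. The nitrogen that receives it has a charge of -0.31 e on N4 at the reactant end of the path and a charge of -0.25 e on N4 at the transition state.

Energies remain. Energies are given in free energy (harmonic, 1 atm) at ωB97M-V/def2-TZVP//B3LYP-D3(BJ)/def2-SVP in the gas phase, unless something else is named, and a barrier is counted from the minimum at the reactant end of the path. The calculation assigns the step a reaction energy in free energy (harmonic, 1 atm) between the minima at the two ends of the path at ωB97M-V/def2-TZVP//B3LYP-D3(BJ)/def2-SVP in the gas phase that comes to 0.9 kcal/mol. The climb to the transition state comes out as a 29.0 kcal/mol barrier in free energy (harmonic, 1 atm) above the minimum at the reactant end of the path at ωB97M-V/def2-TZVP//B3LYP-D3(BJ)/def2-SVP in the gas phase. The blind forecast of 28.0 kcal/mol for the barrier in free energy (harmonic, 1 atm) above the minimum at the reactant end of the path at ωB97M-V/def2-TZVP//B3LYP-D3(BJ)/def2-SVP in the gas phase was 1.0 kcal/mol too low, which counts as a hit.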